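Begin at the reactant end of the path, before any bond has started to change: two separate molecules, with nothing yet joining them. The reaction as drawn is `O=c1o[cH:4][cH:1][cH:5][cH:7]1.CCOC(=O)/[CH:8]=[CH:3]/C>>CCOC(=O)[C@H:8]1[C@H:4]2OC(=O)[C@H:7]([CH:5]=[CH:1]2)[C@@H:3]1C`. As drawn, from left to right, this step is a Diels-Alder reaction of a 2-pyrone with an alkene.

What are the two molecules? One is the pyrone, `O=c1o[cH:4][cH:1][cH:5][cH:7]1`, a six-membered ring of five carbons and one oxygen. Starting at the ring oxygen, the ring runs through C4, C1, C5 and C7 to the carbonyl carbon, which closes it back onto that oxygen. C7-C5 and C1-C4 are the double bonds of the diene, and C5-C1 is the single bond between them. The other molecule is the alkene, `CCOC(=O)/[CH:8]=[CH:3]/C`, with its double bond between C8 and C3.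

What sits on the atoms that react? C4 carries one hydrogen and is bonded to the ring oxygen. C7 carries one hydrogen and is bonded to the carbonyl carbon of the ring. C1 and C5 each carry one hydrogen and no other group. On the alkene, C8 carries one hydrogen and the ethyl ester group, and C3 carries one hydrogen and a methyl group.

Which atoms pair up? Two bonds form. C7-C3 forms between the pyrone carbon next to the carbonyl and the alkene carbon with the methyl group. C4-C8 forms between the pyrone carbon next to the ring oxygen and the alkene carbon with the ester group. No bond breaks.

What becomes of the bonds already there? C7-C5 drops to a single bond, and so does C1-C4. C3-C8 drops to a single bond as well. C5-C1 rises to a double bond.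

What stands at the product end? It is `CCOC(=O)[C@H:8]1[C@H:4]2OC(=O)[C@H:7]([CH:5]=[CH:1]2)[C@@H:3]1C`. C7, C5, C1, C4, C8 and C3 now make up a new six-membered carbon ring. The ring oxygen and the carbonyl carbon remain as a lactone bridge between C4 and C7. C8 keeps its ester group and C3 its methyl group, and C8, C4, C7 and C3 are stereocentres as drawn.

At B3LYP-D3(BJ)/def2-SVP in the gas phase: electronic energies, counted from the complex of the two partners; a bond's progress is the share made of its change in Wiberg bond order between the path's two ends. This step's barrier is 23.3 kcal/mol and its reaction energy -13.2 kcal/mol. The saddle point has C7-C3 at 2.19 Å (bond order 0.40) and C4-C8 at 2.19 Å (bond order 0.38). There the two forming bonds have come 41% of their way on the mean; in its class, 55 steps computed alike, the median is 40% and eight of ten lie between 37% and 42%: this step lies at the upper edge of that span, within a point of its end. Up to a reaction energy of -13.9 kcal/mol, their median, these steps make up the more downhill half, with saddle points at a median of 39%; the other half at 41%: in this class the bonds have come less far at the saddle points of the more downhill steps; this step is of the less downhill half. Beside two other classes computed alike, from the most downhill on, each with its median reaction energy and the median of how far the bonds have come at its saddle points: 255 steps of the kind a loss of carbon dioxide from a dioxazolone to an isocyanate (the Lossen type): -46.1 kcal/mol, 45%; this step's own class, 55 steps: -13.9 kcal/mol, 40%; 39 steps of the kind a loss of carbon dioxide from a 4-alkylidene beta-lactone to an allene: -3.5 kcal/mol, 61%. Within 3 points of the median of this step's class: there lie eight of ten or more of its steps, and so much a next step of the class has to allow for; less far the more downhill that next step is. With the geometries unchanged, a better level, ωB97M-V/def2-TZVP, gives this step a reaction energy of -20.7 kcal/mol. At ωB97M-V/def2-TZVP the median reaction energy for this step's class would be about -21 kcal/mol in place of -13.9 kcal/mol.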